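`FC(F)(F)[C:3]#[N+:4][O-:5].CC/[CH:1]=[CH:2]/[N+](=O)[O-]>>CC[C@H:1]1[C:3](C(F)(F)F)=[N:4][O:5][C@@H:2]1[N+](=O)[O-]`

`FC(F)(F)[C:3]#[N+:4][O-:5].CO/[CH:1]=[CH:2]/[N+](=O)[O-]>>CO[C@H:1]1[C:3](C(F)(F)F)=[N:4][O:5][C@@H:2]1[N+](=O)[O-]`

Each of the two reactions drawn here, read from left to right, is a 1,3-dipolar cycloaddition of a nitrile oxide to an alkene.

Same in the ethyl member and the methoxy member: the nitrile oxide, whose carbon C3 carries a trifluoromethyl group and is triply bonded to N4, with N4 bonded in turn to the formally negative oxygen O5. Also the same: an alkene with its double bond between C1 and C2, a nitro group on C2 and one hydrogen on each of the two alkene carbons. Two bonds form in each reaction, C3-C1 and O5-C2. No bond breaks as drawn. C3-N4 drops to a double bond, and C1-C2 drops to a single bond.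

The one change sits on C1: the ethyl member has an ethyl group there, joined through carbon, and the methoxy member has a methoxy group, joined through its oxygen. Either way the varied group stands directly on a reacting atom, the alkene carbon that takes on the new bond to C3, and one atom away from C2.

Each product is a five-membered ring running C1, C3, N4, O5, C2 and back to C1, with the trifluoromethyl group on C3, the nitro group on C2 and the varied group on C1. C1 and C2 are drawn as stereocentres.

For either member a barrier is the height above the separated molecules; every barrier below is an electronic energy in the gas phase; which barrier is the lower is said only for gaps over 1.0 kcal/mol; the energies at both levels rest on the geometries optimised at B3LYP-D3(BJ)/def2-SVP.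

At B3LYP/def2-SVP, the ethyl member has a barrier of 14.4 kcal/mol and the methoxy member one of 19.3 kcal/mol; the gap is 4.9 kcal/mol, and the lower barrier is the ethyl member's.

At B3LYP-D3(BJ)/def2-SVP the calculation gives 7.3 kcal/mol for the ethyl member and 12.0 kcal/mol for the methoxy member; between the two lies a gap of 4.7 kcal/mol, the ethyl member being the lower.

From B3LYP/def2-SVP to B3LYP-D3(BJ)/def2-SVP the ethyl member's barrier moves by -7.1 kcal/mol and the methoxy member's by -7.3 kcal/mol: the gap (the methoxy member's barrier less the ethyl member's) goes from +4.9 kcal/mol to +4.7 kcal/mol and so moves by 0.2 kcal/mol.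

Among 781 counted pairs that 884 reactions of the class form, the same change of level moves a barrier by 7.6 kcal/mol in the median and a pair's gap by 0.5 kcal/mol, sizes without sign; eight of ten gaps move by 1.2 kcal/mol or less; the order that is called at B3LYP/def2-SVP, in 420 pairs, stands at B3LYP-D3(BJ)/def2-SVP in 353, is turned round in 8 and is too close to call in 59; this pair is one of those counted.

When a further pair of the class is taken up, carry the gap over from B3LYP/def2-SVP to B3LYP-D3(BJ)/def2-SVP unchanged and allow 1.2 kcal/mol, which covers eight cases of ten; a barrier by itself moves by 7.6 kcal/mol in the median, at least twice as far as a gap (0.5 kcal/mol); how true either level is lies outside these numbers.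

This pair's gap moves by 0.2 kcal/mol, within the allowance of 1.2 kcal/mol; the order of the two holds, with the ethyl member the lower at B3LYP/def2-SVP as at B3LYP-D3(BJ)/def2-SVP.

How often such an estimate holds was counted on some computed cases of the class; for further cases it may hold less often.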